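Start with what hangs on the reacting atoms in `CC[CH:7]=[C:3]=O.CC(C)(C)C=[C:2]=[O:5]>>CC[C@H:7]1[C:3](=O)[O:5]/[C:2]1=C/C(C)(C)C`. In the left-hand molecule C7 carries an ethyl group and a hydrogen, and it is double-bonded to C3, which holds the oxygen at the end of the chain. In its partner C2 is double-bonded to O5, and the carbon next to C2 carries a hydrogen and a tert-butyl group. As drawn, from left to right, this step is a [2+2] cycloaddition of two ketenes to a 4-alkylidene beta-lactone (the diketene type). C7-C2 forms as a new bond, and C3-O5 forms as a new bond. C7-C3 drops to a single bond, and C2-O5 drops to a single bond. The product as drawn has a four-membered ring with one oxygen in it, a carbonyl group on that ring, and a carbon-carbon double bond leading out of the ring to the carbon with the tert-butyl group.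

For a chemist planning around this step, the open questions are plain. How high is the barrier? Which kind of energy does that figure use, and from what starting point is it counted?

What follows is electronic energy at ωB97M-V/def2-TZVP on geometries from B3LYP-D3(BJ)/def2-SVP in the gas phase wherever nothing else is named, with each barrier counted from the separated molecules. On that footing the calculation arrives at a barrier in electronic energy above the separated molecules at ωB97M-V/def2-TZVP//B3LYP-D3(BJ)/def2-SVP in the gas phase that comes to 23.9 kcal/mol. With zero-point energy included, the same saddle point stands at a barrier in electronic energy with zero-point energy above the separated molecules at ωB97M-V/def2-TZVP//B3LYP-D3(BJ)/def2-SVP in the gas phase that comes to 25.4 kcal/mol. As an enthalpy it comes out as a barrier in enthalpy above the separated molecules at ωB97M-V/def2-TZVP//B3LYP-D3(BJ)/def2-SVP in the gas phase that comes to 24.6 kcal/mol. Free energy is the next kind, and here the computed figure is a barrier in free energy (harmonic, 1 atm) above the separated molecules at ωB97M-V/def2-TZVP//B3LYP-D3(BJ)/def2-SVP in the gas phase that comes to 39.0 kcal/mol.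

The treatment of low modes after Grimme gives each vibration an entropy between that of a harmonic oscillator and that of a free rotor, the softer the vibration the closer to the rotor, and it leaves zero-point energy and enthalpy harmonic. Handled that way, the saddle point carries a barrier in free energy (low modes after Grimme, 1 atm) above the separated molecules at ωB97M-V/def2-TZVP//B3LYP-D3(BJ)/def2-SVP in the gas phase that comes to 39.2 kcal/mol. A change of standard state brings a barrier in free energy (low modes after Grimme, 1 M) above the separated molecules at ωB97M-V/def2-TZVP//B3LYP-D3(BJ)/def2-SVP in the gas phase that comes to 37.3 kcal/mol. The harmonic treatment on that standard state gives a barrier in free energy (harmonic, 1 M) above the separated molecules at ωB97M-V/def2-TZVP//B3LYP-D3(BJ)/def2-SVP in the gas phase that comes to 37.1 kcal/mol.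

Now the starting point. The calculation also has a barrier in electronic energy above the complex of the two partners at ωB97M-V/def2-TZVP//B3LYP-D3(BJ)/def2-SVP in the gas phase that comes to 27.2 kcal/mol. The free-energy count from that complex comes to a barrier in free energy (low modes after Grimme, 1 atm) above the complex of the two partners at ωB97M-V/def2-TZVP//B3LYP-D3(BJ)/def2-SVP in the gas phase that comes to 30.6 kcal/mol.

How far apart do the two starting points lie? Counted from the complex of the two partners the barrier in electronic energy at B3LYP-D3(BJ)/def2-SVP in the gas phase is 5.4 kcal/mol higher than counted from the separated molecules. Keep basis-set superposition in mind: with a double-zeta basis, partners that sit close use each other's basis functions, so the complex and the saddle point both come out a few kcal/mol too low relative to the separated molecules.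

Now the end of the path. The step has a reaction energy of -26.8 kcal/mol in electronic energy between the minima at the two ends of the path at ωB97M-V/def2-TZVP//B3LYP-D3(BJ)/def2-SVP in the gas phase. The step also has a reaction energy of -24.6 kcal/mol in electronic energy between the minima at the two ends of the path at B3LYP-D3(BJ)/def2-SVP in the gas phase.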